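`CCS[C:2]([O:4][CH2:1][CH:3]=[CH2:8])=[S:6]`

The ring of atoms in which the bonds change has six members, S6, C2, O4, C1, C3 and C8, in the reaction `CCS[C:2]([O:4][CH2:1][CH:3]=[CH2:8])=[S:6]>>CCS[C:2](=[O:4])[S:6][CH2:8][CH:3]=[CH2:1]`. The step drawn here, read from left to right, is a [3,3] rearrangement of an O-allylic thiono compound to the S-allylic thiolo compound, drawn as one step. The reactant, `[CH2:8]=[CH:3][CH2:1][O:4][C:2](=[S:6])SCC`, is a thiocarbonyl compound whose allyl group is joined to oxygen; the product, `[CH2:1]=[CH:3][CH2:8][S:6][C:2](=[O:4])SCC`, is a carbonyl compound whose allyl group is joined to sulfur. C1 is the attached end of the allyl group on the reactant side, and C8 is the attached end on the product side. New on the product side is the S6-C8 bond; gone is the O4-C1 bond. At the central carbon, C2-O4 rises to a double bond and S6-C2 drops to a single bond. In the allyl unit, C3-C8 drops to a single bond and C1-C3 rises to a double bond. C2 also bears an ethylthio group, whose sulfur lies outside the ring. The allyl unit carries no substituent: C1 and C8 are both unbranched carbon ends, and C3 bears one hydrogen. The class is one in which one molecule becomes another; a reaction energy here is the product side's energy less the reactant side's, taken between the reactant and the product, each at its lowest located minimum; the level is B3LYP-D3(BJ)/def2-SVP in the gas phase, for geometries and harmonic frequencies too; each species counts as an ideal gas at 1 atm, 298.15 K. This step has an electronic reaction energy of -14.1 kcal/mol; in free energy it stands at -15.5 kcal/mol: a correction of -1.4 kcal/mol. The entropy term alone comes to -0.8 kcal/mol: as many molecules leave as entered, and what changes is mostly vibration; zero-point energy and thermal enthalpy make up the other -0.6 kcal/mol of the correction. Over all 14,077 computed steps in which one molecule becomes another, whatever their class, none larger than 26 non-hydrogen atoms, around a median of 0.0 kcal/mol, four in five of the corrections lie from -1.7 kcal/mol to +2.8 kcal/mol; a step of an unknown class can go by its electronic reaction energy alone, give or take 2.8 kcal/mol. In this class by itself 344 steps are counted: a median correction of -1.0 kcal/mol, with four in five from -1.8 kcal/mol to -0.2 kcal/mol; this step's own correction lies inside that range. The class's rule gives a further step's reaction energy in free energy as its electronic reaction energy less 1.0 kcal/mol, give or take 0.8 kcal/mol (how far that range reaches from its median); such a margin covers the correction alone and says nothing of how accurate either reaction energy is. On this step the coarser rule adds nothing: -14.1 kcal/mol against -15.5 kcal/mol computed, 1.4 kcal/mol apart, inside the coarser rule's margin of 2.8 kcal/mol. With the class known, -14.1 kcal/mol less 1.0 kcal/mol comes to -15.1 kcal/mol, which leaves 0.4 kcal/mol to the computed -15.5 kcal/mol, inside the class's margin of 0.8 kcal/mol; the nearer estimate is the class's.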